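`CC(C)O/[C:6](=[C:9](\C)[CH-:5][N+:3]#[C:4]C)[CH3:2]`

A: The bonds to make and break are H2-C4 and H2-C2, and the step as drawn is `CC(C)O/[C:6](=[C:9](\C)[CH-:5][N+:3]#[C:4]C)[CH3:2]>>CC(C)O[C:6](/[C:9](C)=[CH:5]\[N:3]=[CH:4]\C)=[CH2:2]`.

B: As drawn, from left to right, this step is a [1,6] shift of hydrogen from a methyl group, cis to the dipole on the far carbon of the vinyl group, to the nitrile carbon of a C-vinyl nitrile ylide, giving a 2-azatriene.

A: Read the left side along the chain. C2 is a methyl carbon on C6, and it holds H2 with two other hydrogens. C6 also carries the isopropoxy oxygen and is double-bonded to C9. C9 bears a methyl group and C5. C5 has one hydrogen and the formal negative charge, and it is joined to N3, which has the formal positive charge. C4, the nitrile carbon, is joined to N3 and bears another methyl group.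

B: On the right side the former H2 stands on C4, C2 is a methylene end with two hydrogens, and the drawing carries no formal charges. C2-C6 rises to a double bond. C6-C9 drops to a single bond. C9-C5 rises to a double bond. N3-C4 drops from a triple to a double bond. The isopropoxy group stays on C6, the methyl group stays on C9, and C5 keeps its one hydrogen.

A: The chain from C2 to C4 runs through C6, C9, C5 and N3, six atoms in all, so H2 has to pass from one end of that chain to the other.

B: Then we need the terms for the path.

A: For the numbers, unless the sentence names something else, read every energy as electronic energy at B3LYP-D3(BJ)/def2-SVP in the gas phase and every barrier as measured from the minimum at the reactant end of the path. The charges are IAO charges and the bond orders are of Wiberg's kind, in the IAO basis.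

B: Take H2 with its two carbons. What does the path show for H2-C4 and H2-C2?

A: Once 26% of the stretch of the path in which the bonds change lies behind, the electronic energy at B3LYP-D3(BJ)/def2-SVP in the gas phase has come to 4.9 kcal/mol above the minimum at the reactant end of the path; H2-C4 measures 1.91 Å (bond order 0.09), H2-C2 measures 1.13 Å (0.85).

B: Where does the transition state lie?

A: The transition state is reached at 60% of the stretch of the path in which the bonds change. The path runs in one stage.

B: How high is it?

A: The calculation finds a barrier of 8.7 kcal/mol at B3LYP-D3(BJ)/def2-SVP in the gas phase, in electronic energy, above the minimum at the reactant end of the path. Beside it stands a barrier of 12.5 kcal/mol at ωB97M-V/def2-TZVP//B3LYP-D3(BJ)/def2-SVP in the gas phase, in electronic energy, above the minimum at the reactant end of the path.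

B: And how far have the two bonds on H2 changed at that point?

A: At the transition state the two forming and breaking bonds stand, on average, at 41% of their change in bond order; under 40% counts as early and over 60% as late, so it is central; the per cent of the stretch measures something else, the place on the way.

B: Back to H2-C4 and H2-C2 on the far side of the transition state: what do they show?

A: Once 97% of the stretch of the path in which the bonds change lies behind, the electronic energy at B3LYP-D3(BJ)/def2-SVP in the gas phase has come to 7.4 kcal/mol below the minimum at the reactant end of the path; H2-C4 measures 1.11 Å (bond order 0.87), H2-C2 measures 1.99 Å (0.05). The point at 97% of that stretch is not the path's end: its energy stands 14.1 kcal/mol above the minimum at the product end of the path. The step carries a -21.5 kcal/mol reaction energy at B3LYP-D3(BJ)/def2-SVP in the gas phase, in electronic energy, between the minima at the two ends of the path.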